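Bonds to make and break in `[CH:3]#[N+:5][S-:8].[CH2:4]=[O:7]>>[CH:3]1=[N:5][S:8][O:7][CH2:4]1`: C3-C4 and S8-O7 are the new ones, and no atom pair is parted outright. The step drawn here, read from left to right, is a 1,3-dipolar cycloaddition of a nitrile sulfide to a carbonyl group. This way round is one of two ways in which these two partners could add; calculation alone does not settle which way such partners take in an experiment. On the left, `[CH:3]#[N+:5][S-:8]` is the nitrile sulfide, a chain of C3, N5 and S8 with a triple bond from C3 to N5, a formal positive charge on N5 and a formal negative charge on S8. C3 carries one hydrogen and nothing else. The partner `[CH2:4]=[O:7]` is formaldehyde, with a double bond from C4 to O7 and two hydrogens on C4. On the right, `[CH:3]1=[N:5][S:8][O:7][CH2:4]1` is a neutral five-membered ring. Its atoms run C3, N5, S8, O7, C4 and back to C3. C3-N5 drops to a double bond. C4-O7 drops to a single bond. The formal charges on N5 and S8 are gone. Both levels are run on one set of geometries, from B3LYP-D3(BJ)/def2-SVP; a reaction energy is the difference between the separate, relaxed molecules of the two sides; the comparison is of electronic energies in the gas phase. This step's reaction energy reads -18.1 kcal/mol at B3LYP/def2-SVP and -21.7 kcal/mol at B3LYP-D3(BJ)/def2-SVP, a shift of -3.6 kcal/mol. For this class (63 counted steps), the shift has a median of -7.3 kcal/mol, eight of ten from -9.4 kcal/mol to -5.6 kcal/mol; this step, not one of those counted, lies over that span. For a further step in this class, the reaction energy at B3LYP-D3(BJ)/def2-SVP is estimated as the one at B3LYP/def2-SVP less 7.3 kcal/mol, allowing 2.1 kcal/mol, that span's farthest reach from its median; it is the shift's spread that the margin measures: how near either level comes to the true value is another matter. For this step the rule yields -18.1 kcal/mol less 7.3 kcal/mol, that is -25.4 kcal/mol; the value computed at B3LYP-D3(BJ)/def2-SVP is -21.7 kcal/mol; 3.7 kcal/mol apart, outside the margin. With the geometries unchanged, a better level, ωB97M-V/def2-TZVP, gives this step a reaction energy of -32.3 kcal/mol.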